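`Cl[C:4](=[CH2:6])[CH:1]=[O:3].C1[CH:9]=[CH:5]1`

Look at the ring of six reacting atoms in which the bonds change, C6, C4, C1, O3, C5 and C9, and read it from the reaction as drawn: `Cl[C:4](=[CH2:6])[CH:1]=[O:3].C1[CH:9]=[CH:5]1>>Cl[C:4]1=[CH:1][O:3][C@H:5]2C[C@H:9]2[CH2:6]1`. The step drawn here, read from left to right, is a hetero-Diels-Alder reaction of a heterodiene with an alkene. What do you have on the left? The first molecule, `Cl[C:4](=[CH2:6])[CH:1]=[O:3]`, is an aldehyde, and its reacting chain runs from the methylene end C6 through C4 and C1 to the oxygen O3. Its partner, `C1[CH:9]=[CH:5]1`, is cyclopropene, a three-membered ring whose double bond joins C9 and C5. And on the right? One molecule, `Cl[C:4]1=[CH:1][O:3][C@H:5]2C[C@H:9]2[CH2:6]1`, where a six-membered ring holding O3 shares the edge C9-C5 with the three-membered ring. Which bonds are new? C6-C9 forms, and O3-C5 forms. Which are gone? You lose no connection between atoms, but three double bonds go: C6-C4 drops to a single bond, C1-O3 drops to a single bond, and C9-C5 drops to a single bond. C4-C1 rises to a double bond. The chlorine sits on C4.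

The two reaction energies told here are taken between the separate, relaxed molecules of the two sides, as the product side's energy less the reactant side's; throughout this class two molecules become one; a single level serves throughout, B3LYP-D3(BJ)/def2-SVP in the gas phase, for geometries and harmonic frequencies too; 298.15 K, every species an ideal gas at 1 atm. This step's reaction energy: -57.9 kcal/mol in electronic energy, -38.6 kcal/mol in free energy; the correction is +19.3 kcal/mol. Two molecules end as one, so free motion has turned into vibration: the entropy term alone comes to +14.5 kcal/mol; the rest of the correction, +4.8 kcal/mol, is zero-point energy and thermal enthalpy. Leaving the class aside and counting all 22,021 computed steps in which two molecules become one, none larger than 28 non-hydrogen atoms, the median correction is +18.1 kcal/mol, four in five from +16.1 kcal/mol to +19.7 kcal/mol; a step of an unknown class can go by this: add 18.1 kcal/mol to its electronic reaction energy, give or take 2.0 kcal/mol. That margin comes from the classes counted, most of them cycloadditions, and does not hold for every class: many steps that join two molecules add only about 15 kcal/mol. For the 174 steps counted in this class alone the correction has a median of +19.1 kcal/mol and spans +18.3 kcal/mol to +19.8 kcal/mol in four cases of five; the step told here stands inside that range. The reaction energy in free energy of a further step of this class is estimated by its electronic reaction energy plus 19.1 kcal/mol, the margin being 0.8 kcal/mol (how far that range reaches from its median); a margin here is on the correction alone, not on the reaction energy's own accuracy. On this step the coarser rule gives -39.8 kcal/mol against -38.6 kcal/mol computed: 1.2 kcal/mol apart, inside the coarser rule's margin of 2.0 kcal/mol. The class's rule, worked likewise: -57.9 kcal/mol plus 19.1 kcal/mol gives -38.8 kcal/mol, 0.2 kcal/mol from the computed -38.6 kcal/mol, inside the class's margin of 0.8 kcal/mol; on this step the class's rule is the closer of the two.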